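`C[SiH:4](C)[O:6]/[CH:2]=[CH:7]\[CH:5]=[N:9]\c1ccoc1>>C[SiH:4](C)[N:9](c1ccoc1)/[CH:5]=[CH:7]\[CH:2]=[O:6]`

`C[SiH:4](C)[O:6]/[CH:2]=[CH:7]\[CH:5]=[N:9]\C1CC1>>C[SiH:4](C)[N:9](C1CC1)/[CH:5]=[CH:7]\[CH:2]=[O:6]`

As drawn, from left to right, either reaction is a 1,5-shift of a silyl group from oxygen to nitrogen.

A single group separates the two structures: the substituent on N9, which is 3-furyl in the 3-furyl member and cyclopropyl in the cyclopropyl member. The 3-furyl group is a five-membered ring of four carbons and one oxygen, and the cyclopropyl group is a three-membered ring of carbons; each is attached through a ring carbon. The rest of the drawing is common to both reactants. Si4 carries two methyl groups and one hydrogen and is bonded to O6. O6 is bonded to C2, C2 is joined to C7 by a double bond, C7 is joined to C5 by a single bond, and C5 is joined to N9 by a double bond, which makes the nitrogen end an imine. In both reactions N9-Si4 forms and O6-Si4 breaks. C2-O6 and C5-C7 each rise to a double bond, while C7-C2 and N9-C5 each drop to a single bond. The varied group therefore stands directly on a reacting atom, the nitrogen that receives the silicon. In each product N9 is bonded to Si4, C5 and a ring carbon of the varied group, and C2 with O6 forms an aldehyde at the far end of the chain.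

Every barrier below is an electronic energy at B3LYP-D3(BJ)/def2-SVP; gaps of 1.0 kcal/mol or less are left uncalled; one set of geometries, from the gas phase, serves both media; for either member a barrier is the height above the reactant at its lowest located minimum.

For the 3-furyl member the barrier in the gas phase is 6.8 kcal/mol, for the cyclopropyl member it is 6.0 kcal/mol: the two lie 0.8 kcal/mol apart, too close to call.

In a conductor-like polarizable continuum model of acetonitrile, the 3-furyl member has a barrier of 5.6 kcal/mol and the cyclopropyl member one of 7.3 kcal/mol; between the two lies a gap of 1.7 kcal/mol, the 3-furyl member being the lower.

Going from the gas phase to the conductor-like model of acetonitrile, the barrier of the 3-furyl member moves by -1.2 kcal/mol, that of the cyclopropyl member by +1.3 kcal/mol; taken as the cyclopropyl member's barrier less the 3-furyl member's, the gap is -0.8 kcal/mol in the gas phase and +1.7 kcal/mol in the conductor-like model of acetonitrile, a move of 2.5 kcal/mol.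

Over 64 counted pairs, made of 57 reactions of this class, a barrier's move has a median size of 1.1 kcal/mol, a gap's move one of 1.6 kcal/mol, and eight of ten gaps move by no more than 2.4 kcal/mol; of the 38 pairs with a called gap in the gas phase the order is the same in the conductor-like model of acetonitrile for 30, the other way round for none and too close to call for 8; this pair is one of those counted.

As for a further pair of this class, what the gap is in the gas phase serves as the estimate in the conductor-like model of acetonitrile, and eight of ten stay within 2.4 kcal/mol of that; a barrier by itself moves by 1.1 kcal/mol in the median, no further than a gap (1.6 kcal/mol); the 2.4 kcal/mol comes from the spread of the gaps' moves and says nothing of the error of the continuum model.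

The gap of this pair moves by 2.5 kcal/mol, which lies beyond the 2.4 kcal/mol that covers eight cases of ten; too close to call in the gas phase, the pair's order is called in the conductor-like model of acetonitrile: the 3-furyl member has the lower barrier.

How often such an estimate holds was counted on some computed cases of the class; for further cases it may hold less often.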